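In `C=C([C:4](C)=[C:1]=[CH2:5])[N:3](C)C>>C=C1[C-:4](C)[C:1](=[CH2:5])[N+:3]1(C)C` the bonds to name are N3-C1 and C1-C4. N3-C1 is a new bond, from the amine nitrogen to C1, the carbon that stands between C4 and the methylene end C5. C1-C4 drops to a single bond. No bond breaks as drawn. The product as drawn has a four-membered ring of N3, C1, C4 and the carbon that carries the other methylene group. In that ring N3 bears two methyl groups and a formal positive charge, while C4 bears one methyl group and a formal negative charge.

The structures of the saddle point and of the minima on both sides come from an optimisation at B3LYP-D3(BJ)/def2-SVP in gas phase. Each further level in this text is a single point on those structures. How high is the barrier at the level of the optimisation, and where does the ring product stand? Barriers are counted from the minimum at the reactant end of the path; unless something else is named they are given in electronic energy, in the gas phase, at B3LYP-D3(BJ)/def2-SVP. For this ring closure the calculation gives a barrier of 32.4 kcal/mol in electronic energy above the minimum at the reactant end of the path at B3LYP-D3(BJ)/def2-SVP in the gas phase. The two ends of the path are separated by a reaction energy of 23.2 kcal/mol in electronic energy between the minima at the two ends of the path at B3LYP-D3(BJ)/def2-SVP in the gas phase.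

What part does the dispersion term play in that barrier? At B3LYP-D3(BJ)/def2-SVP, in electronic energy, the D3(BJ) dispersion term moves the barrier, counted from the minimum at the reactant end of the path, by 0.9 kcal/mol, which counts as about the same. Now the same two questions with the term left off. The ring closure here has a barrier of 33.2 kcal/mol in electronic energy above the minimum at the reactant end of the path at B3LYP/def2-SVP//B3LYP-D3(BJ)/def2-SVP in the gas phase. Its two ends are separated by a reaction energy of 24.2 kcal/mol in electronic energy between the minima at the two ends of the path at B3LYP/def2-SVP//B3LYP-D3(BJ)/def2-SVP in the gas phase.

What number comes out when functional and basis set both change? The computed ring closure now has a barrier of 35.1 kcal/mol in electronic energy above the minimum at the reactant end of the path at M06-2X/def2-TZVP//B3LYP-D3(BJ)/def2-SVP in the gas phase. Its two ends are separated by a reaction energy of 22.6 kcal/mol in electronic energy between the minima at the two ends of the path at M06-2X/def2-TZVP//B3LYP-D3(BJ)/def2-SVP in the gas phase. Set against the level of the optimisation, in electronic energy in the gas phase, the change from B3LYP-D3(BJ)/def2-SVP to M06-2X/def2-TZVP//B3LYP-D3(BJ)/def2-SVP raises the barrier, counted from the minimum at the reactant end of the path, by 2.7 kcal/mol.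

What remains is one further level, and the same two questions go to it. The ring closure on these structures has a barrier of 34.4 kcal/mol in electronic energy above the minimum at the reactant end of the path at ωB97M-V/def2-TZVP//B3LYP-D3(BJ)/def2-SVP in the gas phase. Its two ends are separated by a reaction energy of 23.2 kcal/mol in electronic energy between the minima at the two ends of the path at ωB97M-V/def2-TZVP//B3LYP-D3(BJ)/def2-SVP in the gas phase. Set against the level of the optimisation once again, in electronic energy in the gas phase, the change from B3LYP-D3(BJ)/def2-SVP to ωB97M-V/def2-TZVP//B3LYP-D3(BJ)/def2-SVP raises the barrier, counted from the minimum at the reactant end of the path, by 2.0 kcal/mol.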